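Start with what sits on the reacting carbons. The diene `[CH2:5]=[CH:6]/[CH:3]=[CH:9]/C(F)(F)F` carries a trifluoromethyl group on C9 and leaves its other end, C5, as a plain methylene. The alkene partner `[CH2:2]=[C:4](Br)C=O` has the bromine and the aldehyde group both on C4, while C2 is a bare methylene end. Two new bonds are needed: C5-C2 forms and C9-C4 forms. That closes a six-membered ring, giving `O=C[C@:4]1(Br)[CH2:2][CH2:5][CH:6]=[CH:3][C@H:9]1C(F)(F)F`, in which C4 has four non-hydrogen neighbours and lies next to the carbon bearing the trifluoromethyl group. The path considered is the exo one, with the reacting atoms in a ring of six.

From the structures the forecaster reasoned that the aldehyde and the bromine should help the alkene partner, but that the trifluoromethyl group would weaken what the diene can offer in return. It reasoned that joining the two most substituted carbons should add to the cost. The forecaster expected a strongly negative reaction energy, since two pi bonds would be exchanged for two sigma bonds, and it thought that the packed neighbourhood of the new bond and the aldehyde's lost conjugation with the alkene would take something off that release.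

Before any energy, the convention: the level is ωB97M-V/def2-TZVP//B3LYP-D3(BJ)/def2-SVP in the gas phase and the energies are given in electronic energy, unless something else is named; a barrier is counted from the separated molecules. For the climb to the saddle point the calculation finds a barrier of 18.2 kcal/mol in electronic energy above the separated molecules at ωB97M-V/def2-TZVP//B3LYP-D3(BJ)/def2-SVP in the gas phase. On that height, the blind forecast of 24.0 kcal/mol for the barrier in electronic energy above the separated molecules at ωB97M-V/def2-TZVP//B3LYP-D3(BJ)/def2-SVP in the gas phase was 5.8 kcal/mol too high. The blind forecast of -30.0 kcal/mol for the reaction energy in electronic energy between the separate, relaxed molecules of the two sides at ωB97M-V/def2-TZVP//B3LYP-D3(BJ)/def2-SVP in the gas phase was 15.5 kcal/mol too high.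

The same saddle point can be quoted in other kinds of energy. As a first correction, going from electronic energy to electronic energy with zero-point energy at B3LYP-D3(BJ)/def2-SVP in the gas phase raises the barrier, counted from the separated molecules, by 1.8 kcal/mol. Next in line, going from electronic energy to enthalpy at B3LYP-D3(BJ)/def2-SVP in the gas phase raises the barrier, counted from the separated molecules, by 1.2 kcal/mol. The free energy is another matter, and the result is a barrier of 32.7 kcal/mol in free energy (harmonic, 1 atm) above the separated molecules at ωB97M-V/def2-TZVP//B3LYP-D3(BJ)/def2-SVP in the gas phase. With the soft vibrations handled differently, the computed value is a barrier of 34.1 kcal/mol in free energy (low modes after Grimme, 1 atm) above the separated molecules at ωB97M-V/def2-TZVP//B3LYP-D3(BJ)/def2-SVP in the gas phase. The standard state of a free energy for dissolved species is a fixed concentration of one mole per litre for every species, in place of a fixed gas pressure. Quoted that way, the optimised structures yield a barrier of 30.9 kcal/mol in free energy (harmonic, 1 M) above the separated molecules at ωB97M-V/def2-TZVP//B3LYP-D3(BJ)/def2-SVP in the gas phase. Both changes at once lead to a barrier of 32.2 kcal/mol in free energy (low modes after Grimme, 1 M) above the separated molecules at ωB97M-V/def2-TZVP//B3LYP-D3(BJ)/def2-SVP in the gas phase.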